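Let us put the reactant on the board, `C/[C:8](N)=[C:9](/N)[O:7][CH:2]=O`, and read off what sits where. C8 carries a methyl group and an amino group and is joined by a double bond to C9. C9 carries a second amino group and the oxygen O7. O7 in turn is bonded to C2, the carbon of a formyl group, which bears one hydrogen and its own carbonyl oxygen. Next to it goes the product, `C[C@:8](N)([CH:2]=O)[C:9](N)=[O:7]`. There the formyl group stands on C8, and O7 is the carbonyl oxygen on C9. Reading one drawing against the other, C8-C2 forms and C2-O7 breaks. C9-C8 drops to a single bond, and C9-O7 rises to a double bond. The four atoms C8, C9, O7 and C2 make up the ring through which the formyl group has to pass.

What would one say from the drawings alone? The forecaster reasoned that the two amino groups should make C8 a strong carbon nucleophile. It reasoned that C2 should be an open and strongly electrophilic acyl carbon. From this the forecaster expected C8-C2 to change before C2-O7. It pictured an attack followed by a collapse, so that the path would run in two stages through one transition state. The transition state was expected to lie between these stages, and so the forecaster judged that it would be central. For the barrier, the forecaster thought that the four-membered ring should cost energy, and that the nucleophile, the electrophile and the amide carbonyl gained should pay part of it back.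

Now we walk along the path. Two conventions go in the corner of the board. On energies, what follows is electronic energy at B3LYP-D3(BJ)/def2-SVP in the gas phase wherever nothing else is named, with each barrier counted from the minimum at the reactant end of the path. On the bonds, by bond order is meant the Wiberg bond order in the IAO basis, by charge the IAO charge.

We start where the stretch opens and look at the gap between C8 and C2 and at the ester linkage: at 1% of the stretch of the path in which the bonds change the electronic energy at B3LYP-D3(BJ)/def2-SVP in the gas phase is 19.2 kcal/mol above the minimum at the reactant end of the path, with C8-C2 at 2.67 Å (bond order 0.02), C2-O7 at 1.38 Å (0.98).

Where is the top of the hill? The calculation places it as follows: the transition state lies at 44% of the stretch of the path in which the bonds change. On the position: the blind forecast that the transition state would be central holds: judged by how far the bond changes have come, the transition state is central.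

How high is it? The calculation gives a 35.3 kcal/mol barrier in electronic energy above the minimum at the reactant end of the path at B3LYP-D3(BJ)/def2-SVP in the gas phase. On the same geometries, the second level gives a 35.1 kcal/mol barrier in electronic energy above the minimum at the reactant end of the path at ωB97M-V/def2-TZVP//B3LYP-D3(BJ)/def2-SVP in the gas phase. On the height: the blind forecast of 30.0 kcal/mol for the barrier in electronic energy above the minimum at the reactant end of the path at B3LYP-D3(BJ)/def2-SVP in the gas phase came out 5.3 kcal/mol too low.

Next we step just past the top and look again at the same two distances and their bond orders: at 49% of the stretch of the path in which the bonds change the electronic energy at B3LYP-D3(BJ)/def2-SVP in the gas phase is 34.4 kcal/mol above the minimum at the reactant end of the path, with C8-C2 at 2.06 Å (bond order 0.43), C2-O7 at 1.71 Å (0.50).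

Then we ask where each of the two bonds crosses its midpoint. For the new bond, C8-C2 reaches half of its change at 52% of the stretch of the path in which the bonds change. For the old one, C2-O7 reaches half of its change at 46% of that stretch. On the sequence: the blind forecast that C8-C2 would change before C2-O7 along the path has the numbers leaning against it: they put C2-O7 ahead, though not by enough on every measure for a firm call.

That leaves the shape of the path as a whole: the forecast that the path would run in two stages does not hold: the path runs in one stage.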